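`C1CC([S@:9]([CH2:3][CH:4]=[CH2:8])=[O:2])C1`

A: Start with what is drawn. S9 carries three groups: the oxygen O2, a cyclobutyl ring and an allyl chain. The chain is bonded to sulfur through its methylene carbon C3, then comes C4, and C4 is double-bonded to the terminal carbon C8.

B: And O2?

A: O2 sits on S9 alone, with nothing else attached to it.

B: Write the step out.

A: As drawn, the step runs `C1CC([S@:9]([CH2:3][CH:4]=[CH2:8])=[O:2])C1>>C1CC([S:9][O:2][CH2:8][CH:4]=[CH2:3])C1`.

B: Its name?

A: As drawn, from left to right, this step is a [2,3]-sigmatropic rearrangement of an allylic sulfoxide or selenoxide (the Mislow-Evans type).

B: What does the drawing demand of the bonds?

A: C8-O2 forms and C3-S9 breaks. C4-C3 rises to a double bond, C8-C4 drops to a single bond and S9-O2 drops to a single bond. On the right, O2 stands between S9 and C8, the cyclobutyl ring stays on S9, and C3 is the terminal alkene carbon. At the transition state the reacting atoms form a ring of five atoms.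

B: What conventions do we use for the numbers?

A: Barriers are counted from the minimum at the reactant end of the path; unless something else is named they are given in electronic energy, in the gas phase, at B3LYP-D3(BJ)/def2-SVP. The bond orders are of Wiberg's kind, in the IAO basis.

B: Where do C3-S9 and C8-O2 stand partway to the saddle point?

A: 27% into the stretch of the path in which the bonds change, the electronic energy at B3LYP-D3(BJ)/def2-SVP in the gas phase stands at 10.1 kcal/mol above the minimum at the reactant end of the path; C8-O2 is 2.39 Å long (bond order 0.15), C3-S9 is 2.24 Å long (0.57).

B: With C3-S9 and C8-O2 in view, where does the transition state lie?

A: The transition state lies at 55% of the stretch of the path in which the bonds change. The two forming and breaking bonds have made 49% of their change in bond order at the transition state, on average: by that measure (under 40% early, over 60% late) it is central; where it lies on the way, in per cent of the stretch, is another measure.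

B: What barrier does the exchange of C3-S9 for C8-O2 cost?

A: The calculation gives a 14.4 kcal/mol barrier in electronic energy above the minimum at the reactant end of the path at B3LYP-D3(BJ)/def2-SVP in the gas phase. Beside it stands a 26.7 kcal/mol barrier in electronic energy above the minimum at the reactant end of the path at ωB97M-V/def2-TZVP//B3LYP-D3(BJ)/def2-SVP in the gas phase.

B: Do C3-S9 and C8-O2 change together or one after the other?

A: Along the path C3-S9 changes before C8-O2. The path runs in one stage.

B: At which points of the path does each of them reach its midpoint?

A: C3-S9 is half changed at 46% of the stretch of the path in which the bonds change, and C8-O2 is half changed at 63% of that stretch.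

B: Which of C3-S9 and C8-O2 has come further at the transition state?

A: At the transition state, C8-O2 is less advanced than C3-S9.

B: Then look at C8-O2 and C3-S9 once more, beyond the saddle point.

A: 99% into the stretch of the path in which the bonds change, the electronic energy at B3LYP-D3(BJ)/def2-SVP in the gas phase stands at 1.3 kcal/mol above the minimum at the reactant end of the path; C8-O2 is 1.48 Å long (bond order 0.89), C3-S9 is 2.87 Å long (0.05). The point at 99% of that stretch is not the path's end: its energy stands 8.5 kcal/mol above the minimum at the product end of the path. The step carries a reaction energy in electronic energy between the minima at the two ends of the path at B3LYP-D3(BJ)/def2-SVP in the gas phase that comes to -7.2 kcal/mol. A basis as small as def2-SVP describes oxidised sulfur poorly. This step's reaction energy is better taken from ωB97M-V/def2-TZVP, which on the same geometries gives +2.2 kcal/mol. In electronic energy the step is therefore uphill, not downhill. In solution an allylic sulfoxide is as a rule more stable than its sulfenate, so that rearrangement usually runs slightly uphill.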